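In `CCO[C@@H:5]1[CH:3]=[N:9][CH2:6]1>>CCO/[CH:5]=[CH:3]/[N:9]=[CH2:6]`, an ethoxy group sits on C5, the left-hand reacting carbon of the reactant. C5 also bears one hydrogen and is drawn as a stereocentre. Next to it in the ring stand C3, which bears one hydrogen, and C6, a methylene carbon. N9 bears no hydrogen and links C3 to C6.

The step drawn here, read from left to right, is a four-electron ring opening of a 1-azetine.

What does the ring hold as drawn? It has four atoms, in the sequence C5, C3, N9, C6, with C5-C6 as a single bond. Its one double bond is C3-N9. The ethoxy group stands outside the ring, joined to C5 through its oxygen, and none of its bonds is among those that change.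

Which bonds change, and between which atoms? C5-C6 breaks. C5-C3 rises to a double bond. N9-C6 rises to a double bond. C3-N9 drops to a single bond. No new bond forms between atoms that were unbonded, and no hydrogen changes its place.

What is new in the product? The ring is gone, and an open chain stands in its place, with two double bonds linked through the single bond at C3 and N9. C5 now bears the ethoxy group and one hydrogen on a double bond, and it is no longer a stereocentre. The ethoxy oxygen and N9 are drawn on opposite sides of that double bond. C6 is now a terminal methylene group on N9.

On geometries from B3LYP-D3(BJ)/def2-SVP throughout: electronic energies in the gas phase, with barriers from the reactant at its lowest located minimum. At B3LYP/def2-SVP this step's barrier is 25.1 kcal/mol, at B3LYP-D3(BJ)/def2-SVP 25.0 kcal/mol: a move by -0.1 kcal/mol. In its class, 328 steps computed alike, the same change comes to -0.3 kcal/mol in the median and to between -1.3 kcal/mol and +0.3 kcal/mol in eight of ten: this step lies inside that span. Between B3LYP/def2-SVP and B3LYP-D3(BJ)/def2-SVP the class's median move is small, -0.3 kcal/mol: on a next step of this class computed alike it is the allowance that counts: 1.0 kcal/mol around the barrier at B3LYP/def2-SVP with the median added, as in eight of ten or more of these steps. This step's own sum, 24.8 kcal/mol, misses its barrier at B3LYP-D3(BJ)/def2-SVP by 0.2 kcal/mol: within the allowance.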